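In `C(C#CCC)COc1nsnc1C1C[N:5]([C@H](CC=1)C)C.[CH3:3][Cl:4]>>C1C[C@@H]([N+:5](C)(CC=1c1nsnc1OCCC#CCC)[CH3:3])C.[Cl-:4]`, N5 is a member of a six-membered ring and has three carbon neighbours and no hydrogen: a methyl group, a ring carbon bearing a second methyl group, and a ring methylene carbon. Beyond that methylene carbon lies a ring carbon of the double bond, which carries a five-membered ring of sulfur, two nitrogens and two carbons; that ring also holds an ether chain with an internal triple bond. C3, on the other partner, is a methyl carbon with three hydrogens and one chlorine.

The step is a displacement of halide from an alkyl halide by a tertiary amine.

Which bonds change? Between the two sides, N5-C3 forms and C3-Cl4 breaks. In the product N5 bears a formal positive charge, and the chlorine stands apart as chloride.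

How long are these two bonds at the transition state? The chloromethane has C3-Cl4 measuring 1.79 Å at the path's start. The optimised saddle point has an N5-C3 distance of 1.94 Å and C3-Cl4 at 2.35 Å in the transition structure. The other side of the step has N5-C3 at 1.50 Å at the end of the path.

How much bonding do those two distances carry? Here GFN2-xTB supplied both the charges and the Wiberg bond orders. The two bonds carry a bond order of 0.43 for N5-C3 in the transition state and a bond order of 0.48 for C3-Cl4.

Which partner supplies the electrons? Between the two partners, the substrate has given up charge at the saddle point, and the chloromethane has taken up charge at the transition state.

How high is the step? A neural network potential named OrbMol v2 provided the geometries and energies. For the energy, the measure is gas-phase electronic energy, from the isolated molecules, except where stated. The computation gives a barrier that comes to 24.4 kcal/mol. The barrier belongs to one starting conformer. The potential imitates ωB97M-V/def2-TZVPD.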